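Which groups sit on or next to the reacting atoms? A nitrogen bearing a methyl group stands next to the two reacting ring atoms of one molecule, and a methyl group sits on the reacting carbon of the other: `CN1[N:4]=[CH:3]1.C[CH2:2][OH:8]>>C[CH:2]=[O:8].CN1[NH:4][CH2:3]1`. Sorted by what happens to the bonds, this step stands with steps that start from two molecules, from a public data set, recomputed alike, in which likewise a carbon-hydrogen bond forms, a hydrogen-nitrogen bond forms, a carbon-hydrogen bond breaks, a hydrogen-oxygen bond breaks, a carbon-oxygen single bond becomes a double bond and a carbon-nitrogen double bond becomes a single bond. In the steps of one class the same bonds change and the same ones share an atom; the members have at most 8 non-hydrogen atoms.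

What is each molecule? `CN1[CH:3]=[N:4]1` is a three-membered ring of the methyl-bearing nitrogen, C3 and N4, with the double bond between C3 and N4; C3 carries one hydrogen and N4 carries none. `C[CH2:2][OH:8]` is ethanol: C2 carries the methyl group, two hydrogens, one of them H2, and O8, and O8 carries H8.

Which bonds change, and between which atoms? H2 moves from C2 to C3: C2-H2 breaks and H2-C3 forms. H8 moves from O8 to N4: O8-H8 breaks and H8-N4 forms. C2-O8 rises to a double bond, and C3-N4 drops to a single bond. At the saddle point the reacting atoms C2, H2, C3, N4, H8 and O8 form a ring of six atoms.

What is new in the products? Acetaldehyde, `C[CH:2]=[O:8]`, has C2 bearing the methyl group, one hydrogen and O8 as its carbonyl oxygen. In `CN1[CH2:3][NH:4]1`, N4 bears the former H8 and C3 bears two hydrogens, the former H2 among them.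

Counted from the separated molecules: electronic energies, gas phase, geometries from B3LYP-D3(BJ)/def2-SVP throughout. This step's barrier reads 21.7 kcal/mol at B3LYP/def2-SVP and 16.9 kcal/mol at B3LYP-D3(BJ)/def2-SVP, a move by -4.8 kcal/mol. Over 31 steps of the class, computed alike, that change has a median of -4.7 kcal/mol; its middle eight tenths run from -5.7 kcal/mol to -3.8 kcal/mol: this step lies inside that span. For a next step of this class computed alike: add the class's median to the barrier at B3LYP/def2-SVP and allow for 1.0 kcal/mol: in eight of ten or more of these steps the sum lay that near the barrier at B3LYP-D3(BJ)/def2-SVP. Taken as it is, this step's barrier at B3LYP/def2-SVP misses the one at B3LYP-D3(BJ)/def2-SVP by 4.8 kcal/mol; with the median added the sum reads 17.0 kcal/mol and misses by 0.1 kcal/mol: within the allowance. This step belongs to the 31 steps counted.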